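Which bonds have to be made and which broken in `C[C:7]([N+](=O)[O-])=[CH2:2].C[C:1](=[O:9])[O:6][OH:5]>>C[C@:7]1([N+](=O)[O-])[CH2:2][O:5]1.C[C:1]([OH:9])=[O:6]`?

As drawn, from left to right, this step is an epoxidation of an alkene by a peracid (the Prilezhaev reaction).

Start with the oxygen O5. On the product side it is joined to two carbons, so C2-O5 and C7-O5 are new bonds. On the reactant side it is joined to O6 and to the hydrogen H5, and both O5-O6 and O5-H5 break. The hydrogen H5 ends up on the other oxygen of the acid, where H5-O9 forms.

Now take the molecules one at a time. On the left stands a nitroalkene, and its C2-C7 double bond drops to a single bond. C7 carries the nitro group and a methyl group, and C2 is a methylene end. Beside it stands peracetic acid, with O9 drawn double to C1 and the peroxy oxygen O6 drawn single to C1. In the drawn product these two bonds have traded places: C1-O9 drops to a single bond and O6-C1 rises to a double bond. That molecule on the right is acetic acid. Its partner is an epoxide, a three-membered ring of two carbons and one oxygen. The epoxide is drawn with one configuration at C7.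

Geometries, harmonic frequencies and energies are all computed at B3LYP-D3(BJ)/def2-SVP in the gas phase; the class is one in which two molecules become two others; a reaction energy here is the product side's energy less the reactant side's, taken between the separate, relaxed molecules of the two sides. This step's reaction energy: -47.2 kcal/mol in electronic energy, -46.0 kcal/mol with zero-point energy; the correction is +1.2 kcal/mol. Zero-point energy is what vibrations hold even at absolute zero: the correction is the product side's zero-point energy less the reactant side's. Over 2,071 computed steps of every class in which two molecules become two others (up to 23 non-hydrogen atoms), the middle one of the corrections is +1.2 kcal/mol; four in five stay between -0.2 kcal/mol and +1.8 kcal/mol; for a step whose class is not counted, that gives: electronic reaction energy plus 1.2 kcal/mol, margin 1.4 kcal/mol. A step run backwards has the opposite correction, though, so that estimate holds only for steps like those counted. In this one class 503 steps are counted: median correction +1.4 kcal/mol, four fifths of them between +1.0 kcal/mol and +1.7 kcal/mol; this step's own correction lies inside that range. The class's rule gives a further step's reaction energy with zero-point energy as its electronic reaction energy plus 1.4 kcal/mol, give or take 0.4 kcal/mol (how far that range reaches from its median); the two margins come from how far the corrections scatter; the error of the level itself is in neither. On this step the rule by the count of molecules gives -46.0 kcal/mol, which is the computed value to the tenth. The class's rule, worked likewise: -47.2 kcal/mol plus 1.4 kcal/mol gives -45.8 kcal/mol, 0.2 kcal/mol from the computed -46.0 kcal/mol, inside the class's margin of 0.4 kcal/mol; of the two the rule by the count of molecules lands nearer.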